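Which bonds have to be made and which have to be broken in `CC(C)(CC#N)[C:9]#[CH:8].C[BH:2]C>>CC(C)(CC#N)/[CH:9]=[CH:8]/[B:2](C)C`?

Two bonds have to be made, C8-B2 and C9-H2, and one has to be broken, B2-H2. The step drawn here, read from left to right, is a hydroboration of an alkyne by a free monomeric borane, boron and hydrogen adding to one side over four centres.

Take the left side of the arrow, which holds two molecules. The alkyne `[CH:8]#[C:9]C(C)(C)CC#N` is a terminal one: C8 is the end carbon of the triple bond and carries a hydrogen of its own, and C9 is the inner carbon. C9 bears the rest of the carbon skeleton, a quaternary centre with two methyl groups, whose methylene arm ends in the cyano group. The partner `C[BH:2]C` is dimethylborane as a free monomer, and B2 carries the hydrogen H2 that is to be handed over.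

The right side holds one molecule, the alkenyl borane `C[B:2](C)/[CH:8]=[CH:9]/C(C)(C)CC#N`. B2 has exchanged H2 for C8, so boron stands on the end carbon, which keeps its own hydrogen. The former H2 stands on C9, the carbon with the skeleton. C8-C9, drawn triple on the left, is drawn double on the right. That double bond is drawn trans: B2 lies across it from the skeleton on C9, and on the same side as H2.

Energies, geometries and harmonic frequencies alike come from B3LYP-D3(BJ)/def2-SVP, gas phase; the class is one in which two molecules become one; both reaction energies are differences between the separate, relaxed molecules of the two sides, product side less reactant side; 298.15 K, every species an ideal gas at 1 atm. This step's reaction energy: -54.2 kcal/mol in electronic energy, -38.9 kcal/mol in free energy; the correction is +15.3 kcal/mol. By itself the entropy term is +11.4 kcal/mol: of two molecules' translation and rotation only one molecule's is left in the product; the rest of the correction, +3.9 kcal/mol, is zero-point energy and thermal enthalpy. Across all classes, over 22,021 computed steps in which two molecules become one (none larger than 28 non-hydrogen atoms), the corrections have their median at +18.1 kcal/mol; +16.1 kcal/mol to +19.7 kcal/mol holds four in five; without a class to go by, the estimate is the electronic reaction energy plus 18.1 kcal/mol, give or take 2.0 kcal/mol. That margin comes from the classes counted, most of them cycloadditions, and does not hold for every class: many steps that join two molecules add only about 15 kcal/mol. Within the class, over 104 counted steps, the correction has its median at +15.4 kcal/mol; +13.8 kcal/mol to +16.6 kcal/mol holds four of five; this step lies inside that range. With the class known, add 15.4 kcal/mol to a further step's electronic reaction energy to get the one in free energy, with a margin of 1.6 kcal/mol, as far as that range reaches from the median; neither margin says how accurate a reaction energy is at this level: each measures the spread of the correction. On this step the coarser rule gives -36.1 kcal/mol against -38.9 kcal/mol computed: 2.8 kcal/mol apart, outside the coarser rule's margin of 2.0 kcal/mol. By the class's median, -54.2 kcal/mol plus 15.4 kcal/mol, the estimate for this step is -38.8 kcal/mol: a gap of 0.1 kcal/mol to the computed -38.9 kcal/mol, inside the class's margin of 1.6 kcal/mol; on this step the class's rule is the closer of the two.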